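How high is the barrier when the rings of this biaryl pyridone pass each other? The answer begins with the drawing.

`COc1cc[c:3]([O:1]C)[c:9](-[c:8]2[cH:5]c(-c3ccc(Br)cc3)[nH]c(=O)[c:10]2[C:4]#N)[cH:2]1`

The drawing holds a pyridone ring with a bromophenyl group on the carbon beside the ring nitrogen, a carbonyl group beside C10, and a dimethoxyphenyl ring attached at C8 through C9. The moving part is C9-C8, the single bond joining the rings. The step is the passage of two linked aromatic rings through one plane. Around C9-C8, C2 bears a hydrogen, C3 bears a methoxy group, C5 bears a hydrogen and C10 bears a cyano group. The source of the coordinates and energies is OrbMol v2 (a neural network potential).

The forecaster, with only the drawing and the motion in hand, noted that this path was the easier of the planar arrangements, setting methoxy and cyano each against a hydrogen and sparing their direct meeting. A biaryl with ortho substituents on opposite rings usually settled well twisted, the forecaster reasoned, and the pull of conjugation between the electron-rich aryl ring and the electron-poor pyridone seemed offset by the cyano group, buttressed by its carbonyl neighbour. The parent biaryl cost little to flatten, but here both ortho contacts had to be squeezed at once. O1 against H5 looked mild, perhaps even faintly attractive, for oxygen was small and its methyl could stay pointed away from the bond. The cyano group was slender, yet C4 lay in the plane and the adjacent carbonyl leaned it toward C8, so H2 met real resistance. Splaying of the bond and ring angles seemed likely to relieve part of the strain, and the sum pointed to a moderate barrier.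

The potential was trained to match ωB97M-V in def2-TZVPD. The geometry comes first. At the saddle point C3 faces C5 and C2 faces C10. The angle between the two ring planes moves from about 50° through 0° in the transition state to about 55°. The guess for the twist at the start, 60°, lay about 10° too wide. At the transition state the torsion angle C3-C9-C8-C10 comes to 180°. The edges of the passage carry the contacts. Where C3 passes C5, O1···H5 closes to 1.92 Å at the transition state, and on the edge where C2 faces C10, the closest contact at the saddle point is H2···C4 at 2.04 Å. Within the framework, C9-C8 moves from 1.48 Å through 1.50 Å at the saddle to 1.48 Å. The angle C2-C9-C8 runs from 120° in the first minimum to 119° at the saddle and to 119° in the second minimum.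

The energies follow. The zero is the starting form, with gas-phase electronic energy. The passage costs a barrier of 9.4 kcal/mol. The path began from a single starting conformer. The forecast of 9.0 kcal/mol for the barrier was 0.4 kcal/mol too low. End minus start is 0.2 kcal/mol, too little to call one the lower. Only this passage was computed, not the one that brings C3 past C10.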